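The forecaster could see the structures, the bonds that change, the level, the medium and what was being asked; it could see no number of the calculation. All of its reasoning had to start from the drawing. The drawing is this: `COC(=O)CC[S:6]C.CO[CH2:7][Br:9]>>COC(=O)CC[S@+:6](C)[CH2:7]OC.[Br-:9]`.

As drawn, from left to right, this step is a bimolecular alkylation of a sulfide by an alkyl halide to a sulfonium salt.

Partner A is `COC(=O)CC[S:6]C`, which bears S6, and partner B is `CO[CH2:7][Br:9]`, which bears C7 and Br9.

Reading the structures first: S6 is bonded to a methyl group and to a two-carbon chain that leads to the ester group. C7 is a methylene carbon bonded to an ether oxygen and to Br9. S6-C7 forms and C7-Br9 breaks in the same step, and the products are a sulfonium cation and a bromide anion.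

Now the forecaster's line of thought. The forecaster reasoned that the sulfur lone pair would attack C7 from the side opposite the bromide. The forecaster argued that the oxygen on C7 would stabilise positive charge developing there, and that this would strongly loosen the leaving group. It expected an unusually long carbon-bromine bond at the saddle point, and it expected a relatively long sulfur-carbon bond as well. The sulfur should still be some way from its final bonding distance there. The forecaster thought bromide a good leaving group, and it assumed that the polar medium would stabilise the separating charges. Both points should ease the climb from the separated molecules. The forecaster pictured the bromide strongly displaced and the sulfur only partly bonded, and it concluded that these would balance to a central position on the path.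

Now the calculation, bond by bond. How close has the sulfur come to C7? The optimised structures have S6-C7 measuring 1.90 Å at the product end of the path, and next S6-C7 measuring 2.69 Å at the transition state. The forecast of 2.40 Å for S6-C7 was 0.29 Å too short.

What about the bond to bromine? Here the optimised structures have C7-Br9 measuring 2.08 Å at the reactant end of the path, and next C7-Br9 measuring 2.76 Å at the transition state. The forecast of 2.50 Å for C7-Br9 was 0.26 Å too short.

Lengths alone leave open how far each bond has really changed, so I need one convention for the rest of these notes: charges are IAO charges and bond orders are Wiberg bond orders in the IAO basis, at B3LYP-D3(BJ)/ma-def2-SVP (with p functions on hydrogen). Next come S6-C7 with a bond order of 0.24 at the transition state and C7-Br9 with a bond order of 0.27. S6-C7 has made 27% of its change in bond order, and C7-Br9 has made 69% of its change in bond order. On average the two forming and breaking bonds stand at 48% of their change in bond order. Alongside that stands a synchronicity of 0.56 at the transition state. The blind forecast that the transition state would be central holds: the saddle point is central. C7-Br9 is further along than S6-C7 at the transition state.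

How much charge has moved by the saddle point? For sulfur the path has 0.03 e on S6 at the reactant end of the path and then 0.17 e on S6 at the transition state. For bromine it has -0.26 e on Br9 at the reactant end of the path and then -0.78 e on Br9 at the transition state. Counted over whole molecules, partner A has given up 0.20 e of charge at the transition state, and partner B has taken up 0.20 e of charge at the transition state.

Energies from here on. What follows is enthalpy at ωB97M-V/def2-TZVP on geometries from B3LYP-D3(BJ)/ma-def2-SVP (with p functions on hydrogen) in a conductor-like polarizable continuum model of acetonitrile wherever nothing else is named, with each barrier counted from the separated molecules; the geometries were optimised in that medium too.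

Which way do the electrons have the narrower orbital gap to cross? The frontier orbitals that matter here are the HOMO of partner A at -6.3 eV at B3LYP-D3(BJ)/ma-def2-SVP (with p functions on hydrogen) and the LUMO of partner B at -0.9 eV at B3LYP-D3(BJ)/ma-def2-SVP (with p functions on hydrogen). The gap from the HOMO of partner B to the LUMO of partner A at B3LYP-D3(BJ)/ma-def2-SVP (with p functions on hydrogen), 7.3 eV, is larger than the gap from the HOMO of partner A to the LUMO of partner B at B3LYP-D3(BJ)/ma-def2-SVP (with p functions on hydrogen), 5.4 eV.

Which partner pays for reaching the saddle point? The electronic distortion energy of partner B at B3LYP-D3(BJ)/ma-def2-SVP (with p functions on hydrogen) in a conductor-like polarizable continuum model of acetonitrile, 11.5 kcal/mol, is larger than that of partner A, 0.5 kcal/mol. Against that cost the calculation sets an electronic interaction energy of -10.7 kcal/mol between the two distorted partners at the transition state at B3LYP-D3(BJ)/ma-def2-SVP (with p functions on hydrogen) in a conductor-like polarizable continuum model of acetonitrile.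

What does the whole step release or cost? The two sides are separated by a reaction energy in enthalpy between the separate, relaxed molecules of the two sides at ωB97M-V/def2-TZVP//B3LYP-D3(BJ)/ma-def2-SVP (with p functions on hydrogen) in a conductor-like polarizable continuum model of acetonitrile that comes to -1.7 kcal/mol.

Last question: how high is the saddle point? Keeping the structures of the saddle point and of the minima on both sides as B3LYP-D3(BJ)/ma-def2-SVP (with p functions on hydrogen) gave them, the barrier in enthalpy above the separated molecules in a conductor-like polarizable continuum model of acetonitrile is 2.0 kcal/mol at B3LYP-D3(BJ)/ma-def2-SVP (with p functions on hydrogen), 2.8 kcal/mol at B3LYP-D3(BJ)/def2-TZVP, 7.9 kcal/mol at M06-2X/def2-TZVP, 7.6 kcal/mol at ωB97X-D/def2-TZVP and 6.7 kcal/mol at ωB97M-V/def2-TZVP. The blind forecast of 10.0 kcal/mol for the barrier in enthalpy above the separated molecules at ωB97M-V/def2-TZVP//B3LYP-D3(BJ)/ma-def2-SVP (with p functions on hydrogen) in a conductor-like polarizable continuum model of acetonitrile was 3.3 kcal/mol too high.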